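Read as drawn, the two reactions differ in one group, and that group sits on a reacting atom. In the acetoxymethyl member, `C=C/[CH:6]=[CH:4]\[CH:2]=[CH:9]/[CH2:8]COC(C)=O>>C=C[CH2:6]/[CH:4]=[CH:2]\[CH:9]=[CH:8]\COC(C)=O`, C8 carries a methylene group, and the ester oxygen stands one atom further off. In the 3-furyl member, `C=C/[CH:6]=[CH:4]\[CH:2]=[CH:9]/[CH2:8]c1ccoc1>>C=C[CH2:6]/[CH:4]=[CH:2]\[CH:9]=[CH:8]\c1ccoc1`, the same C8 carries a five-membered furan ring directly. Everything else in the two chains is drawn alike.

C8 is the carbon that holds H8 in the reactant, and it therefore loses a bond in both members. H8-C8 breaks and H8-C6 forms. C8-C9 and C2-C4 rise to double bonds, while C9-C2 and C4-C6 drop to single bonds. The vinyl group beyond C6 keeps its double bond as drawn. In each product, C8 is a doubly bonded carbon that still carries its group.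

From the structures, one would expect the furan ring to be electronically isolated from the chain in the reactant and conjugated with the new C8-C9 double bond in the product. The forecaster reasoned that the transition state would already collect a share of that conjugation. The forecaster judged that the acetoxymethyl group could not conjugate with the chain at all. The forecaster expected the 3-furyl member to have the lower barrier, by a moderate margin.

Here the level is ωB97M-V/def2-TZVP//B3LYP-D3(BJ)/def2-SVP in the gas phase, energies are told in electronic energy and a barrier is measured from the reactant at its lowest located minimum, save where something else is named. The blind forecast that the 3-furyl member would have the lower barrier holds: the barrier in electronic energy above the reactant at its lowest located minimum at ωB97M-V/def2-TZVP//B3LYP-D3(BJ)/def2-SVP in the gas phase for the 3-furyl member, 39.6 kcal/mol, is lower than that for the acetoxymethyl member, 42.8 kcal/mol. On the size of the gap, the blind forecast of 3.0 kcal/mol for the gap by which the 3-furyl member would lie below the other, both barriers taken in electronic energy above the reactant at its lowest located minimum at ωB97M-V/def2-TZVP//B3LYP-D3(BJ)/def2-SVP in the gas phase, came out 0.2 kcal/mol too small, which counts as a hit. Between the two members, the barrier in electronic energy above the reactant at its lowest located minimum at ωB97M-V/def2-TZVP//B3LYP-D3(BJ)/def2-SVP in the gas phase of the acetoxymethyl member lies 3.2 kcal/mol above that of the 3-furyl member.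

The next place to look is the transition state of each member. By bond order is meant the Wiberg bond order in the IAO basis, at B3LYP-D3(BJ)/def2-SVP. The group stands on C8. The bond to ask about next is H8-C8, and with it H8-C6, the bond that forms at the other end of the shift. The two members are about the same in the H8-C6 distance, the H8-C8 distance, the mean share of their change in bond order that the two forming and breaking bonds have made and the synchronicity, all at the transition state. At the transition state of the acetoxymethyl member, H8-C8 and H8-C6 are about equally far along. H8-C6 at the transition state of the 3-furyl member, 1.48 Å, is longer than H8-C8, 1.42 Å. As for the position of the saddle point along the path, the transition state is central in both members.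

What remains is where the step ends, with C8 now doubly bonded to C9 and still bearing its group. The reaction energy in electronic energy between the reactant and the product, each at its lowest located minimum at ωB97M-V/def2-TZVP//B3LYP-D3(BJ)/def2-SVP in the gas phase for the acetoxymethyl member, 4.7 kcal/mol, is higher than that for the 3-furyl member, -0.3 kcal/mol. A final comparison returns to the barriers, taken now at the method used for the geometries: the barrier in electronic energy above the reactant at its lowest located minimum at B3LYP-D3(BJ)/def2-SVP in the gas phase for the 3-furyl member, 36.4 kcal/mol, is lower than that for the acetoxymethyl member, 40.9 kcal/mol.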